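The bonds to be made and broken in `FC(F)(F)O[CH2:1]/[CH:6]=[CH:8]\[CH:7]=[CH:10]/[CH:11]=[CH2:9]>>FC(F)(F)O/[CH:1]=[CH:6]/[CH:8]=[CH:7]\[CH:10]=[CH:11]/[CH3:9]` are these: H1-C9 has to form and H1-C1 has to break. As drawn, from left to right, this step is a [1,7]-sigmatropic hydrogen shift. The reactant is an open chain of seven carbons with a trifluoromethoxy group on one terminus. C1 is a methylene carbon: it bears the oxygen of that group, the hydrogen H1, a second hydrogen, and the bond to C6. From C6 the chain runs through three double bonds, C6-C8, C7-C10 and C11-C9, with the single bonds C8-C7 and C10-C11 between them. C9 is the methylene end of the chain, with two hydrogens. As drawn, C6-C8 and C7-C10 are both cis: C1 and C7 stand on the same side of C6-C8, and C8 and C11 on the same side of C7-C10. No atom carries a formal charge, and neither molecule has a ring as drawn. H1 leaves C1 and arrives at C9, and every carbon-carbon bond of the chain changes in the same step. C1-C6 rises to a double bond, C6-C8 drops to a single bond, C8-C7 rises to a double bond, C7-C10 drops to a single bond, C10-C11 rises to a double bond, and C11-C9 drops to a single bond. In the product, C1 bears the oxygen and one hydrogen, and C9 is a methyl carbon with the former H1 as its third hydrogen. The new C1-C6 double bond is drawn trans, with the oxygen and C8 on opposite sides, while the new C8-C7 and C10-C11 double bonds are drawn cis. Barriers from the reactant at its lowest located minimum, in electronic energy, in the gas phase, on geometries optimised at B3LYP-D3(BJ)/def2-SVP. This step's barrier is 25.3 kcal/mol at M06-2X/def2-TZVP and 26.5 kcal/mol at ωB97M-V/def2-TZVP: it moves by +1.2 kcal/mol. The class's own record, 151 steps computed alike: a median move of +1.4 kcal/mol, eight of ten from +1.0 kcal/mol to +1.9 kcal/mol: this step lies inside that span. The barrier at M06-2X/def2-TZVP with the class's median added came within 0.5 kcal/mol of the barrier at ωB97M-V/def2-TZVP in eight of ten or more of these steps: allow for as much on a next step of the class. This step's own sum, 26.7 kcal/mol, misses its barrier at ωB97M-V/def2-TZVP by 0.2 kcal/mol: within the allowance.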